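`O=[c:2]1[o:1][c:3](-c2ccc(-c3cccc(F)c3)cc2)[n:6][s:5]1`

An aryl group on C3 and a carbonyl oxygen on C2 are the groups that sit at the reacting atoms in `O=[c:2]1[o:1][c:3](-c2ccc(-c3cccc(F)c3)cc2)[n:6][s:5]1>>O=[C:2]=[O:1].Fc1cccc(-c2ccc([C:3]#[N+:6][S-:5])cc2)c1`. The step drawn here, read from left to right, is a loss of carbon dioxide from a 1,3,4-oxathiazol-2-one to a nitrile sulfide.

What is the aryl group on C3? It is a benzene ring joined to C3 that carries a second benzene ring para to that link. Fluorine stands on the second ring, meta to the link between the two rings. None of the bonds of this group is among those that change.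

What does the ring of `O=[c:2]1[o:1][c:3](-c2ccc(-c3cccc(F)c3)cc2)[n:6][s:5]1` look like? It has five atoms: C2, O1, C3, N6 and S5, in that order round the ring. C2 is bonded to O1 and S5 and also carries the carbonyl oxygen outside the ring. C3 stands between O1 and N6 and holds the aryl group. S5 closes the ring between N6 and C2. Neither N6 nor S5 carries a substituent, and the drawing gives neither of them a formal charge.

Which bonds break? Two do: C3-O1 and S5-C2. They open the ring at two places and divide it into two fragments. One holds C2, O1 and the carbonyl oxygen; the other holds C3, N6, S5 and the aryl group.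

What is new in the products? C2-O1 rises to a double bond, and C2 in `O=C=O` bears two double bonds to oxygen and nothing else. C3-N6 is drawn as a triple bond in `Fc1cccc(-c2ccc([C:3]#[N+:6][S-:5])cc2)c1`. There C3 bears the aryl group, N6 bears a formal positive charge, and S5, bonded to N6 alone, bears a formal negative charge.

Counted from the reactant at its lowest located minimum: electronic energies, gas phase, geometries from B3LYP-D3(BJ)/def2-SVP throughout. The barrier of this step: 33.8 kcal/mol at B3LYP-D3(BJ)/def2-SVP; 41.5 kcal/mol at ωB97M-V/def2-TZVP; the move, +7.7 kcal/mol. The class's own record, 97 steps computed alike: a median move of +7.5 kcal/mol, eight of ten from +6.5 kcal/mol to +8.0 kcal/mol: this step lies inside that span. For a next step of this class computed alike: add the class's median to the barrier at B3LYP-D3(BJ)/def2-SVP and allow for 1.0 kcal/mol: so near the sum came to the barrier at ωB97M-V/def2-TZVP in eight of ten or more of these steps. On this step itself 33.8 kcal/mol with the median added gives 41.3 kcal/mol, 0.2 kcal/mol from the 41.5 kcal/mol at ωB97M-V/def2-TZVP: within that allowance.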